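Student: When somebody quotes "the barrier" of this cycloaddition, which number do they mean?

Tutor: Let us start with the two molecules, `CC(=O)N[c:2]1o[cH:7][cH:1][cH:6]1` and `O=[N+]([O-])[CH:8]=[CH2:3]`. In the five-membered ring, C2 and C7 are the two carbons next to the ring oxygen. C2 bears the acetamido nitrogen, and C7 bears a hydrogen. In the alkene, C8 bears the nitro group and C3 is the methylene end. In the product `CC(=O)N[C@:2]12O[C@H:7]([CH:1]=[CH:6]1)[C@H:8]([N+](=O)[O-])[CH2:3]2`, C2-C3 forms and C7-C8 forms. C2-C6 drops to a single bond, C1-C7 drops to a single bond, C3-C8 drops to a single bond, and C6-C1 rises to a double bond. The ring oxygen ends up as a bridge between C2 and C7. At the transition state the reacting atoms form a ring of six atoms, and its shape is endo.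

From the structures alone, the forecaster reasoned that the nitrogen group on the ring should push electron density into the diene and that the nitro group should deplete the alkene. That pairing was expected to ease the climb. The forecaster argued that the five-membered ring should give up its cyclic stabilisation on reacting, so it expected the barrier to stay moderate. It reasoned that this same loss would offset part of the energy won from the two new single bonds.

To put energies on this we need a convention: the level is ωB97M-V/def2-TZVP//B3LYP-D3(BJ)/def2-SVP in the gas phase and the energies are given in electronic energy, unless something else is named; a barrier is counted from the separated molecules. The saddle point then stands at a barrier in electronic energy above the separated molecules at ωB97M-V/def2-TZVP//B3LYP-D3(BJ)/def2-SVP in the gas phase that comes to 17.7 kcal/mol. On that height, the blind forecast of 15.0 kcal/mol for the barrier in electronic energy above the separated molecules at ωB97M-V/def2-TZVP//B3LYP-D3(BJ)/def2-SVP in the gas phase lies 2.7 kcal/mol under the calculated value. For the product side, the blind forecast of -16.0 kcal/mol for the reaction energy in electronic energy between the separate, relaxed molecules of the two sides at ωB97M-V/def2-TZVP//B3LYP-D3(BJ)/def2-SVP in the gas phase lies 2.0 kcal/mol over the calculated value and counts as a hit.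

Now we go through the kinds of energy in turn. With vibrations in their ground state, going from electronic energy to electronic energy with zero-point energy at B3LYP-D3(BJ)/def2-SVP in the gas phase raises the barrier, counted from the separated molecules, by 1.5 kcal/mol. Next, going from electronic energy to enthalpy at B3LYP-D3(BJ)/def2-SVP in the gas phase moves the barrier, counted from the separated molecules, by 0.6 kcal/mol, which counts as about the same. Then comes the free energy: going from electronic energy to free energy (harmonic, 1 atm) at B3LYP-D3(BJ)/def2-SVP in the gas phase raises the barrier, counted from the separated molecules, by 16.0 kcal/mol. The treatment of low modes after Grimme gives each vibration an entropy between that of a harmonic oscillator and that of a free rotor, closer to the rotor the softer the vibration, while zero-point energy and enthalpy stay harmonic. With that treatment, going from electronic energy to free energy (low modes after Grimme, 1 atm) at B3LYP-D3(BJ)/def2-SVP in the gas phase raises the barrier, counted from the separated molecules, by 15.9 kcal/mol. With the other standard state as well, the calculation arrives at a barrier in free energy (low modes after Grimme, 1 M) above the separated molecules at ωB97M-V/def2-TZVP//B3LYP-D3(BJ)/def2-SVP in the gas phase that comes to 31.7 kcal/mol.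

The level of theory is the next choice: with the saddle point and the minima on both sides kept as optimised at B3LYP-D3(BJ)/def2-SVP, the barrier in electronic energy above the separated molecules in the gas phase comes to 14.1 kcal/mol at B3LYP-D3(BJ)/def2-SVP, 10.3 kcal/mol at PBE0-D3(BJ)/def2-SVP, 19.9 kcal/mol at ωB97X-D/def2-TZVP and 17.7 kcal/mol at ωB97M-V/def2-TZVP. The medium comes at the end, and for one example, going from the gas phase to the SMD (solvation model based on density) continuum model of acetonitrile at B3LYP-D3(BJ)/def2-SVP, in electronic energy, moves the barrier, counted from the separated molecules, by 0.0 kcal/mol, which counts as about the same.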